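On seeing the structures, the forecaster thought of a ring closure across the five-membered ring. The reactant is `C[c:1]1[nH][c:6](O)[cH:2][c:4]1N`, a ring of four carbons and one nitrogen, with a methyl group on C1, a hydroxyl group on C6 and an amino group on C4. The product is `C[C:1]12N[C:6]1(O)[CH:2]=[C:4]2N`. In it C1 and C6, the two carbons that flank the ring nitrogen, are joined directly, so a three-membered ring with the nitrogen shares an edge with a four-membered ring of C1, C6, C2 and C4.

How high should the climb be? The forecaster reasoned that the four-carbon pi system would have to close at its two ends while both ends stay tied back through the nitrogen. It reasoned that only a disrotatory-like motion would then be open, so the thermal closure should be orbital-forbidden. The forecaster argued that the reactant would give up the stabilisation of its delocalised ring, and that the product would have to carry two small fused rings. The barrier was therefore expected to be very large. In the forecaster's view the three substituents would ease it somewhat.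

Where on the path should the saddle point lie? The forecaster assumed that the product would stand high above the reactant, so the saddle point should look like the product. The new bond was expected to be short already at that point, and the delocalisation of the ring was expected to be largely gone.

What do the drawn structures fix? The bond C6-C1 forms. Nothing breaks. The double bond of the product stands between C4 and C2.

How close are the two carbons at the saddle point? The optimised structure has C6-C1 at 1.90 Å at the transition state, and the same contact ends as C6-C1 at 1.48 Å at the product end of the path. On this distance, the blind forecast of 2.00 Å for C6-C1 at the transition state is 0.10 Å longer than the calculated value and counts as a hit.

How much does the closure cost? A convention comes ahead of the energies: unless something else is named, an energy here is an electronic energy at B3LYP-D3(BJ)/def2-SVP in the gas phase, and a barrier is counted from the minimum at the reactant end of the path. The end of the path lies at a 68.5 kcal/mol reaction energy in electronic energy between the minima at the two ends of the path at B3LYP-D3(BJ)/def2-SVP in the gas phase. The calculation finds an 83.3 kcal/mol barrier in electronic energy above the minimum at the reactant end of the path at B3LYP-D3(BJ)/def2-SVP in the gas phase. The blind forecast of 75.0 kcal/mol for the barrier in electronic energy above the minimum at the reactant end of the path at B3LYP-D3(BJ)/def2-SVP in the gas phase lies 8.3 kcal/mol under the calculated value.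

How does charge sit on the two carbons that join? For what comes next, by bond order is meant the Wiberg bond order in the IAO basis, by charge the IAO charge. The hydroxyl-bearing carbon starts as C6 with a charge of 0.27 e at the reactant end of the path and the methyl-bearing carbon as C1 with a charge of -0.02 e. At the top of the path stand C6 with a charge of 0.43 e at the transition state and C1 with a charge of -0.11 e.

How far have the bonds come at that point? In one motion, the path has a single stage. The saddle point shows C6-C1 with a bond order of 0.41 at the transition state, and around the carbon chain it shows C6-C2 with a bond order of 1.01, C4-C2 with a bond order of 1.42 and C1-C4 with a bond order of 1.13. By this count C6-C1 has made 39% of its change in bond order. As to the place of the saddle point along the path, the blind forecast that the transition state would be late does not hold: the transition state is early.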